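Before any energy, what do the structures themselves say? The step is drawn as `C[Si](C)(C)O[C@H:3]1[CH2:6][CH:7]=[N:9]1>>C[Si](C)(C)O/[CH:3]=[N:9]\[CH:7]=[CH2:6]`. The reactant is a four-membered ring bearing a trimethylsilyloxy group. The oxygen of that group is bonded directly to C3, which also carries one hydrogen. Next to C3 in the ring stand C6, a methylene, and N9, and C7 and N9 share the ring's double bond. Reading across the arrow, C6-C3 breaks. C6-C7 rises to a double bond, N9-C3 rises to a double bond, and C7-N9 drops to a single bond.

The step drawn here, read from left to right, is a four-electron ring opening of a 1-azetine.

How high is its barrier, and what does that question need before it can be answered? Which kind of energy is meant, counted from where, at which level, in which medium? Does the number move when any of these moves? A starting convention has to come first. What follows is electronic energy at ωB97M-V/def2-TZVP on geometries from B3LYP-D3(BJ)/def2-SVP in the gas phase wherever nothing else is named, with each barrier counted from the reactant at its lowest located minimum.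

For this saddle point the calculation gives a 42.3 kcal/mol barrier in electronic energy above the reactant at its lowest located minimum at ωB97M-V/def2-TZVP//B3LYP-D3(BJ)/def2-SVP in the gas phase. What happens once the vibrations enter? With the zero-point term included, the step has a 40.4 kcal/mol barrier in electronic energy with zero-point energy above the reactant at its lowest located minimum at ωB97M-V/def2-TZVP//B3LYP-D3(BJ)/def2-SVP in the gas phase. Taken as enthalpy, it has a 40.4 kcal/mol barrier in enthalpy above the reactant at its lowest located minimum at ωB97M-V/def2-TZVP//B3LYP-D3(BJ)/def2-SVP in the gas phase.

The free energy of activation is the difference in Gibbs energy between the saddle point and the reactant, the quantity that enters a rate constant. Here the step has a 40.6 kcal/mol barrier in free energy (harmonic, 1 atm) above the reactant at its lowest located minimum at ωB97M-V/def2-TZVP//B3LYP-D3(BJ)/def2-SVP in the gas phase. Does the handling of the low modes matter? That treatment gives a 40.4 kcal/mol barrier in free energy (low modes after Grimme, 1 atm) above the reactant at its lowest located minimum at ωB97M-V/def2-TZVP//B3LYP-D3(BJ)/def2-SVP in the gas phase. And the standard state? The calculation places the step at a 40.6 kcal/mol barrier in free energy (harmonic, 1 M) above the reactant at its lowest located minimum at ωB97M-V/def2-TZVP//B3LYP-D3(BJ)/def2-SVP in the gas phase, and alongside it at a 40.4 kcal/mol barrier in free energy (low modes after Grimme, 1 M) above the reactant at its lowest located minimum at ωB97M-V/def2-TZVP//B3LYP-D3(BJ)/def2-SVP in the gas phase.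

What rests on the choice of level? On the geometries optimised at B3LYP-D3(BJ)/def2-SVP, the saddle point's and those of the minima on both sides, the barrier in electronic energy above the reactant at its lowest located minimum in the gas phase comes to 37.8 kcal/mol at B3LYP-D3(BJ)/def2-SVP, 40.5 kcal/mol at PBE0-D3(BJ)/def2-TZVP, 42.7 kcal/mol at ωB97X-D/6-311+G(d,p) and 42.3 kcal/mol at ωB97M-V/def2-TZVP. One comparison runs against the geometry's own level: going from B3LYP-D3(BJ)/def2-SVP to PBE0-D3(BJ)/def2-TZVP//B3LYP-D3(BJ)/def2-SVP, in electronic energy in the gas phase, raises the barrier, counted from the reactant at its lowest located minimum, by 2.7 kcal/mol. A second stands beside it: going from B3LYP-D3(BJ)/def2-SVP to ωB97X-D/6-311+G(d,p)//B3LYP-D3(BJ)/def2-SVP, in electronic energy in the gas phase, raises the barrier, counted from the reactant at its lowest located minimum, by 4.9 kcal/mol.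

Does a surrounding continuum move the barrier? Going from the gas phase to a conductor-like polarizable continuum model of toluene at B3LYP-D3(BJ)/def2-SVP, in electronic energy, moves the barrier, counted from the reactant at its lowest located minimum, by 0.1 kcal/mol, which counts as about the same. A second continuum adds its entry: going from the gas phase to a conductor-like polarizable continuum model of acetonitrile at B3LYP-D3(BJ)/def2-SVP, in electronic energy, moves the barrier, counted from the reactant at its lowest located minimum, by 0.2 kcal/mol, which counts as about the same. A third adds another: going from the gas phase to the SMD (solvation model based on density) continuum model of acetonitrile at B3LYP-D3(BJ)/def2-SVP, in electronic energy, moves the barrier, counted from the reactant at its lowest located minimum, by 0.7 kcal/mol, which counts as about the same.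

Where does the step lead? The step has a reaction energy of -12.8 kcal/mol in electronic energy between the minima at the two ends of the path at B3LYP-D3(BJ)/def2-SVP in the gas phase. The same step shows a reaction energy of -7.1 kcal/mol in electronic energy between the minima at the two ends of the path at ωB97M-V/def2-TZVP//B3LYP-D3(BJ)/def2-SVP in the gas phase.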